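The drawing itself states which groups flank the reacting atoms: `C[C:6]#[N+:1][CH-:7]/[C:2](C)=[C:9](/c1ccc(F)cc1)[CH3:4]>>C/[CH:6]=[N:1]/[CH:7]=[C:2](/C)[C:9](c1ccc(F)cc1)=[CH2:4]`. C6, the carbon that receives hydrogen, carries a methyl group and is triply bonded to N1. C4, the carbon that gives hydrogen up, is a methyl carbon on C9, and C9 also carries a phenyl ring with fluorine para to the point of attachment. As drawn, from left to right, this step is a [1,6] shift of hydrogen from a methyl group, cis to the dipole on the far carbon of the vinyl group, to the nitrile carbon of a C-vinyl nitrile ylide, giving a 2-azatriene.

The reactant is an overall neutral molecule with two formal charges, plus on N1 and minus on C7. C7 carries one hydrogen and is bonded to N1 and to C2. C2 bears a methyl group of its own and is doubly bonded to C9. The product carries no formal charge. It has an open chain running C6, N1, C7, C2, C9, C4, with three double bonds drawn along it: between C6 and N1, between C7 and C2, and between C9 and C4. On the product side H4-C6 is new, and H4-C4 is gone: H4 passes from C4 to C6. C6 then bears the former H4 and its methyl group, and its link to N1 is drawn as a double bond in place of the triple bond of the reactant. C4 ends as a methylene end with two hydrogens. C4-C9 rises to a double bond. C2-C7 rises to a double bond, and C7 keeps its single link to N1 as drawn. C9-C2 drops to a single bond.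

A reaction energy is the difference between the reactant and the product, each at its lowest located minimum; one set of geometries, optimised at B3LYP-D3(BJ)/def2-SVP, serves both levels; the energies are electronic, in the gas phase. This step's reaction energy is -21.4 kcal/mol at B3LYP-D3(BJ)/def2-SVP and -26.7 kcal/mol at ωB97M-V/def2-TZVP: the reaction energy shifts by -5.3 kcal/mol. In this class, with 166 steps counted, the median shift is -4.0 kcal/mol and eight of ten fall between -5.5 kcal/mol and -2.6 kcal/mol; this step, not one of those counted, lies inside that span. For a further step in this class, the estimate of the reaction energy at ωB97M-V/def2-TZVP is the value at B3LYP-D3(BJ)/def2-SVP less 4.0 kcal/mol; 1.5 kcal/mol is the margin, as far as that span reaches from the median; what the margin covers is the shift's spread among the counted steps, not the error of either level. Worked on this step, -21.4 kcal/mol less 4.0 kcal/mol makes -25.4 kcal/mol, where ωB97M-V/def2-TZVP gives -26.7 kcal/mol, 1.3 kcal/mol away, inside the margin; if the 4.0 kcal/mol is left out, the gap comes to 5.3 kcal/mol.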